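`C[C-:5](C)/[NH+:8]=[CH:4]\[N:1](C)[CH3:9]`

C5-C9 has to form and C9-N1 has to break in `C[C-:5](C)/[NH+:8]=[CH:4]\[N:1](C)[CH3:9]>>C[C:5](C)([NH:8]/[CH:4]=[N:1]/C)[CH3:9]`. Reading the labels: the methyl carbon C9 starts on N1 and ends on C5. As drawn, C5 carries the negative charge and holds two methyl groups plus N8, which carries the positive charge and its hydrogen. With C9 attached, C5 holds three methyl groups, so the product has a tert-butyl group on N8. C4-N1 rises to a double bond, C4-N8 drops to a single bond, and N1 keeps its other methyl group. C5-N8 is drawn single on both sides, and I leave it alone here. The product has no formal charges.

Note for later: the saddle point and the minima on both sides were optimised at B3LYP-D3(BJ)/def2-SVP, and every other level here is a single point on those geometries. So what is open? How high is the barrier for this methyl transfer at each level, what does the reaction energy come to at each level, and how far does each barrier sit from the value at the geometry's own level?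

What follows is electronic energy at B3LYP-D3(BJ)/def2-SVP in the gas phase wherever nothing else is named, with each barrier counted from the minimum at the reactant end of the path. The methyl transfer from N1 to C5 has to pass a 37.3 kcal/mol barrier in electronic energy above the minimum at the reactant end of the path at B3LYP-D3(BJ)/def2-SVP in the gas phase. Now the single points on those structures, one level after another. The first gives a 39.2 kcal/mol barrier in electronic energy above the minimum at the reactant end of the path at B3LYP/def2-SVP//B3LYP-D3(BJ)/def2-SVP in the gas phase. Next in line comes a 38.5 kcal/mol barrier in electronic energy above the minimum at the reactant end of the path at M06-2X/def2-TZVP//B3LYP-D3(BJ)/def2-SVP in the gas phase. The third on my list has a 37.3 kcal/mol barrier in electronic energy above the minimum at the reactant end of the path at ωB97M-V/def2-TZVP//B3LYP-D3(BJ)/def2-SVP in the gas phase.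

Now the product end of the path, in the same order of levels. The step from the reactant, with its two formal charges, to the uncharged product comes to a -48.3 kcal/mol reaction energy in electronic energy between the minima at the two ends of the path at B3LYP-D3(BJ)/def2-SVP in the gas phase. The first single point has a -47.7 kcal/mol reaction energy in electronic energy between the minima at the two ends of the path at B3LYP/def2-SVP//B3LYP-D3(BJ)/def2-SVP in the gas phase. The second has a -54.0 kcal/mol reaction energy in electronic energy between the minima at the two ends of the path at M06-2X/def2-TZVP//B3LYP-D3(BJ)/def2-SVP in the gas phase. The third has a -56.7 kcal/mol reaction energy in electronic energy between the minima at the two ends of the path at ωB97M-V/def2-TZVP//B3LYP-D3(BJ)/def2-SVP in the gas phase.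

Back to the barrier, this time as shifts against the level of the geometry, keeping the same order. For the first single point, going from B3LYP-D3(BJ)/def2-SVP to B3LYP/def2-SVP//B3LYP-D3(BJ)/def2-SVP, in electronic energy in the gas phase, raises the barrier, counted from the minimum at the reactant end of the path, by 1.9 kcal/mol. Then, for the second, going from B3LYP-D3(BJ)/def2-SVP to M06-2X/def2-TZVP//B3LYP-D3(BJ)/def2-SVP, in electronic energy in the gas phase, raises the barrier, counted from the minimum at the reactant end of the path, by 1.2 kcal/mol. And for the third, going from B3LYP-D3(BJ)/def2-SVP to ωB97M-V/def2-TZVP//B3LYP-D3(BJ)/def2-SVP, in electronic energy in the gas phase, moves the barrier, counted from the minimum at the reactant end of the path, by 0.0 kcal/mol, which counts as about the same.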